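Exam question: which bonds change in this reaction between an alcohol and an imine, and how high is its barrier? As drawn in `[CH3:7][OH:1].C[C:2](C)=[N:6]C1CCCC1>>[CH2:7]=[O:1].C[CH:2](C)[NH:6]C1CCCC1`, two methyl groups sit on C2, a cyclopentyl ring sits on N6, C7 carries three hydrogens and O1 carries one. As drawn, from left to right, this step is an uncatalysed transfer of two hydrogens from an alcohol to an imine. The alcohol is methanol, and C7 is its one carbon, joined to O1 by a single bond. The imine holds its one double bond between C2 and N6, and neither of these two atoms carries a hydrogen on the left. C2 has the two methyl carbons as its further neighbours, and N6 has one ring carbon as its further neighbour. The cyclopentyl ring has five carbons, and none of its bonds stands among those that change. All four molecules are neutral, with no formal charge on any atom. Six atoms count as reacting: C7, O1, H1 and H7 in methanol, C2 and N6 in the imine. The two hydrogens that methanol gives up come from two different atoms, and they land on the two ends of the imine's double bond. H7 sits on C7 on the left and on C2 on the right. H7-C7 breaks and H7-C2 forms. H1 sits on O1 on the left and on N6 on the right. O1-H1 breaks and H1-N6 forms. Between the heavier atoms, C7-O1 rises to a double bond and C2-N6 drops to a single bond. The right side holds formaldehyde and a secondary amine, in which an isopropyl group and the cyclopentyl ring share N6. Counted from the separated molecules; in this class two molecules meet at the saddle point; all at B3LYP-D3(BJ)/def2-SVP in the gas phase, the geometries and harmonic frequencies too. Zero-point energy is what a molecule's vibrations keep at absolute zero; a barrier takes in its change from starting point to saddle point. This reaction's barrier: 16.8 kcal/mol in electronic energy, 16.7 kcal/mol with zero-point energy; the correction is -0.1 kcal/mol. 76 reactions of the class are counted: their median correction is -1.3 kcal/mol, and four of five run from -2.0 kcal/mol to -0.7 kcal/mol. Among these reactions a correction of -1.3 kcal/mol brought the electronic barrier to the one with zero-point energy, within a margin of 0.7 kcal/mol, in at least four cases in five. For this reaction the median correction gives 15.5 kcal/mol, the computed barrier 16.7 kcal/mol: a gap of 1.2 kcal/mol, outside the margin. With the geometries unchanged, a better level, ωB97M-V/def2-TZVP, gives this step an electronic barrier of 28.2 kcal/mol.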